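`CCC[C:9]#[N+:6][S-:5].C1CC1[CH:1]=[CH2:7]`

Read off the drawings first. One reactant is the same in both reactions: `CCC[C:9]#[N+:6][S-:5]`, a nitrile sulfide with carbon C9, nitrogen N6 and terminal sulfur S5 in a row. The other is a monosubstituted alkene, and the one change is the group on its substituted carbon C1: a cyclopropyl ring in `[CH2:7]=[CH:1]C1CC1`, an ethylthio group in `[CH2:7]=[CH:1]SCC`. Note for later: that group sits directly on C1, an atom that gains a bond. The other alkene carbon, C7, is a bare methylene end. In both members C9-C7 forms, S5-C1 forms, C7-C1 drops to a single bond, and C9-N6 drops to a double bond. The ring products are `CCCC1=NS[C@@H](C2CC2)C1` and `CCCC1=NS[C@H](SCC)C1`.

From the structures alone, the forecaster reasoned that the barrier should depend on the height of the alkene's occupied pi orbital and on the power of the group on C1 to carry positive character. It thought the nitrile sulfide would act as an electrophile toward the alkene. The forecaster thought the cyclopropyl ring would donate through its bent bonds. It reasoned that the sulfur lone pair of the ethylthio group would feed straight into the pi system and would push that orbital up further. The forecaster expected the ethylthio member to have the lower barrier and guessed a definite gap between the two.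

What follows is electronic energy at ωB97M-V/def2-TZVP on geometries from B3LYP-D3(BJ)/def2-SVP in the gas phase wherever nothing else is named, with each barrier counted from the separated molecules. Now the direction. The blind forecast that the ethylthio member would have the lower barrier holds: the barrier in electronic energy above the separated molecules at ωB97M-V/def2-TZVP//B3LYP-D3(BJ)/def2-SVP in the gas phase for the cyclopropyl member, 9.7 kcal/mol, is higher than that for the ethylthio member, 7.7 kcal/mol. Set side by side, the barrier in electronic energy above the separated molecules at ωB97M-V/def2-TZVP//B3LYP-D3(BJ)/def2-SVP in the gas phase of the ethylthio member lies 2.0 kcal/mol below that of the cyclopropyl member. The blind forecast of 2.5 kcal/mol for the gap by which the ethylthio member would lie below the other, both barriers taken in electronic energy above the separated molecules at ωB97M-V/def2-TZVP//B3LYP-D3(BJ)/def2-SVP in the gas phase, came out 0.5 kcal/mol too large, which counts as a hit.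

On to each member's transition state. The group sits on C1. The bond to ask about next is S5-C1, the one that reaches that carbon. S5-C1 at the transition state of the ethylthio member, 2.98 Å, is longer than that bond at the transition state of the cyclopropyl member, 2.90 Å. The other new bond, C9-C7, lies at the methylene end, next to the carbon that bears the group. The optimised structures have C9-C7 at 2.18 Å at the transition state of the cyclopropyl member and C9-C7 at 2.15 Å at the transition state of the ethylthio member.

By bond order is meant the Wiberg bond order in the IAO basis, at B3LYP-D3(BJ)/def2-SVP. In these terms, the two members are about the same in the share of its change in bond order that C9-C7 has made and the share of its change in bond order that S5-C1 has made, all at the transition state. The transition state is early in both members.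

Now where the step ends, at the two ring products. The reaction energy in electronic energy between the separate, relaxed molecules of the two sides at ωB97M-V/def2-TZVP//B3LYP-D3(BJ)/def2-SVP in the gas phase for the cyclopropyl member, -50.3 kcal/mol, and that for the ethylthio member, -50.7 kcal/mol, are about the same.

A second pair of barriers belongs in these notes as well. The barrier in electronic energy above the separated molecules at B3LYP-D3(BJ)/def2-SVP in the gas phase for the cyclopropyl member, 4.2 kcal/mol, is higher than that for the ethylthio member, 0.7 kcal/mol.

Does the S5-C1 distance at the transition state go along with the barrier in this pair?

In this pair the lower barrier in electronic energy above the separated molecules at ωB97M-V/def2-TZVP//B3LYP-D3(BJ)/def2-SVP in the gas phase goes with the longer S5-C1 distance at the transition state.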